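Two bonds trade places in this rearrangement: `N#C[c:10]1[cH:11][cH:3][c:12]([O:7][CH2:13][CH:4]=[CH2:6])[cH:9][cH:5]1>>N#C[C:10]1=[CH:11][C@@H:3]([CH2:6][CH:4]=[CH2:13])[C:12](=[O:7])[CH:9]=[CH:5]1`. The starting material is an allyl aryl ether with a cyano group opposite the oxygen on a six-membered carbon ring; the product is a ring ketone that carries the allyl chain on the carbon beside the carbonyl group. As drawn, C3-C6 forms and O7-C13 breaks.

The IAO charges on the labelled atoms, at B3LYP-D3(BJ)/def2-SVP, in e, each at the reactant end of the path, at the transition state and at the product end: C3 -0.17, -0.16, -0.16; C12 0.22, 0.28, 0.35; O7 -0.32, -0.44, -0.40; C13 -0.04, -0.14, -0.28; C4 -0.14, -0.16, -0.11; C6 -0.28, -0.19, -0.22; C11 -0.11, -0.11, -0.07; C10 -0.07, -0.06, -0.06; C5 -0.10, -0.12, -0.10; C9 -0.20, -0.18, -0.18.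

O7 is the ether oxygen of the starting material, bonded to the ring on one side and to the allyl methylene on the other, and it is drawn as the carbonyl oxygen in the product. In the calculation, on the way to the transition state O7 has become more negative by 0.12 e: the largest such shift among the labelled atoms. By the transition state about half of the shift in charge on the labelled atoms has taken place.

Once more in the order reactant end of the path, transition state, product end, the bonds that change have these Wiberg orders (IAO basis, at B3LYP-D3(BJ)/def2-SVP): C3-C6 0.00, 0.36, 0.93; O7-C13 0.93, 0.26, 0.00; C12-O7 1.08, 1.48, 1.81; C13-C4 1.02, 1.53, 1.96; C3-C12 1.33, 1.16, 0.95; C4-C6 1.97, 1.42, 1.03; C3-C11 1.49, 1.29, 1.04; C11-C10 1.33, 1.49, 1.70; C5-C9 1.45, 1.62, 1.76.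

C13 is the methylene carbon attached to the ether oxygen, C6 is the terminal alkene carbon of the allyl group, and C3 is the ring carbon that carries a hydrogen next to the oxygen-bearing carbon. Going by the computed orders, of the bonds that form or break, O7-C13, which breaks, has come furthest at the transition state, 72% of its change in bond order, and C3-C6, which forms, least, 39%. At the transition state six of the labelled atoms lie in a ring with a chair shape. The transition state has a single imaginary frequency of 356i cm-1; of the stretching of the two forming and breaking bonds in that mode C3-C6 makes up the largest share, 53%. Added up over the changing bonds that end at one atom, the Wiberg orders at the reactant end of the path, at the transition state and at the product end come to: O7 (O7-C13 and C12-O7): 2.01, 1.74, 1.81, at the transition state neither lowest nor highest by as much as 0.10.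

For getting the allyl group from oxygen onto the ring carbon, the computed cost is a barrier of 40.8 kcal/mol in electronic energy above the reactant at its lowest located minimum at ωB97M-V/def2-TZVP//B3LYP-D3(BJ)/def2-SVP in the gas phase.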